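`c1c(ccc(c1C(F)(F)F)[O:5][CH:1]1[CH2:2][CH2:6][N:3](C(N)=O)[CH2:7][CH2:4]1)NC/C=C/c1cc(ccc1O)/C(=N\[H])N`

Beside the moving ring stand an ether oxygen and a urea group: O5 on C1 leads to a benzene ring with a trifluoromethyl group next to the ether carbon and a secondary amine opposite it, and N3 carries an aminocarbonyl group, in `c1c(ccc(c1C(F)(F)F)[O:5][CH:1]1[CH2:2][CH2:6][N:3](C(N)=O)[CH2:7][CH2:4]1)NC/C=C/c1cc(ccc1O)/C(=N\[H])N`. That amine links through an alkene chain to a phenol ring bearing an amidine. The step is a piperidine ring moving out of its chair. The ring runs C2-C6-N3-C7-C4-C1, with N3 across the ring from C1, and both substituents ride on it as it folds. The origin of the energies and coordinates is a neural network potential, OrbMol v2. The drawing fixes the connections and leaves the shape open. How does O5 stand on C1 at the outset? What form does the ring reach? Does the geometry at N3 change along the path? How deep is the ring's fold at each point? What does the motion cost in energy? O5 on C1 is equatorial in the starting chair. The ring starts as a chair and ends as a twist-boat. The angle sum at N3 moves from about 355° through 360° in the transition structure to about 360°. At the transition state the ring's puckering amplitude comes to 0.60 Å; it is 0.57 Å in the chair and 0.75 Å in the twist-boat. The potential was fitted to ωB97M-V in def2-TZVPD. The energies follow along the same path. The zero is the first minimum, in gas-phase electronic energy. The motion requires a climb of 6.3 kcal/mol to the saddle point. The path began from a single initial conformer. Counted from the start, the final form is 3.5 kcal/mol higher. The twist-boat faces a return barrier of 2.8 kcal/mol. The opposite chair lies beyond this step and was not calculated.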